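The forecaster could see the structures, the bonds that change, the level and the medium; it saw no number of the calculation.

What stood before it was this reaction: `C1(C)(CC2=C(C(=O)C1)[C@H](c1cccc(O)c1)NC(N2[C:7]([O:5][C:1]([CH3:6])(C)C)=[O:9])=S)C>>N1[C@H](C2=C(CC(C)(C)CC2=O)N([C:7](=[O:5])[OH:9])C1=S)c1cccc(c1)O.C[C:1](=[CH2:6])C`

As drawn, the step is a loss of isobutene from a tert-butyl carbamate.

Which bonds are involved? In the reactant, the carbonyl carbon C7 bears O9 and O5 and a ring nitrogen. O5 is bonded to the tertiary carbon C1, and the methyl carbon C6 on C1 carries H6. The same ring nitrogen is bonded to the thiocarbonyl carbon and to an alkene carbon of the ring, and the other alkene carbon bears the ring ketone. As drawn, O9-H6 forms, while O5-C1 and C6-H6 break. C7-O9 turns into a single bond, and C7-O5 and C1-C6 each rise to a double bond.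

How high should the barrier be? The forecaster pictured a strongly polarised transition state with positive charge on C1. It reasoned that the nitrogen would share its lone pair heavily with the thiocarbonyl group and the alkene. It expected weaker donation into C7 to make a better leaving group and to lower the barrier somewhat. The forecaster reasoned that charge separation would go unstabilised in the gas phase, and that this would limit how much the barrier came down.

Where should H6 sit? The forecaster expected H6 near the middle of its transfer between C6 and O9. It expected O5-C1 to stretch well ahead of the hydrogen transfer. It reasoned that O9-H6 would therefore be slightly longer than C6-H6.

Now the calculation. Both geometries and energies were obtained with OrbMol v2, a neural network potential. The potential was built to copy ωB97M-V/def2-TZVPD. A small network taught on related steps at the potential's target DFT level corrected each electronic energy. Barriers start from the path's first minimum, as gas-phase electronic energy.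

How large is the barrier? The calculation finds a 37.7 kcal/mol barrier. The blind guess of 37.0 kcal/mol for the barrier was 0.7 kcal/mol too low. The path started from one initial conformer.

And the step as a whole? It comes with a 12.7 kcal/mol reaction energy, from one end of the path to the other, the products lying together as one complex.

What do the bonds look like at the saddle point? The bond orders are Wiberg values, computed with GFN2-xTB. The reactant has O5-C1 at 1.48 Å at the start of the path, and the saddle point shows O5-C1 at 2.39 Å at the saddle, with an O5-C1 bond order of 0.09. Around C7 the saddle point has a C7-O9 bond order of 1.45 and a C7-O5 bond order of 1.59. Between the two carbons of the isobutene unit stands a C1-C6 bond order of 1.38. The two bonds to H6 show a C6-H6 bond order of 0.57 and an O9-H6 bond order of 0.23.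

What of the carbon side of H6? The reactant has C6-H6 of length 1.09 Å at the path's reactant end, and the saddle point gives C6-H6 at 1.23 Å in the transition state. The guess of 1.30 Å for C6-H6 was 0.07 Å too long.

What of the oxygen side? The product has O9-H6 measuring 0.99 Å in the path's last minimum, and the saddle point gives O9-H6 at 1.47 Å at the saddle point. The forecast of 1.33 Å for O9-H6 proved 0.14 Å too short. Zero-point energy is missing from the electronic energies, while a hydrogen moves in this step.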